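I start with the drawing: `C[C:4](=[CH2:6])[C:1](c1ccco1)=[N+:5]=[N-:9]>>C[C:4]1=[C:1](c2ccco2)[N:5]=[N:9][CH2:6]1`. C1 carries the furan ring and the two diazo nitrogens, N5 and then N9 at the end of the chain. C4 sits next to C1 and carries a methyl group. C6 is a bare methylene end, double-bonded to C4. So the chain has two open ends, N9 and C6.

As drawn, from left to right, this step is a 1,5-electrocyclisation of a vinyldiazo compound to a 3H-pyrazole.

Now I commit to the bookkeeping. C6-N9 forms. The product as drawn has a five-membered ring. Its members are C1, N5, N9, C6 and C4. C4-C1 rises to a double bond. C6-C4 drops to a single bond, and so does C1-N5. N5-N9 is drawn double on both sides, so I keep it as an open question.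

What do I need to know now? How long is the new bond at the saddle point? How far has it come? Do the neighbouring bonds move with it? Does charge gather on either end?

My yardstick: bond orders are Wiberg bond orders in the IAO basis and charges are IAO charges, at B3LYP-D3(BJ)/def2-SVP.

The length comes next. The saddle point has C6-N9 at 2.23 Å at the transition state, and the closed ring has C6-N9 at 1.47 Å at the product end of the path. The new bond shows a bond order of 0.41 for C6-N9 at the transition state, and C6-N9 stands at 37% of its change in bond order. Around it I read a bond order of 1.31 for C4-C1, a bond order of 1.46 for C6-C4 and a bond order of 2.11 for N5-N9.

On to the charges, one end at a time. The methylene end starts as C6 with a charge of -0.34 e at the reactant end of the path and I find C6 with a charge of -0.34 e at the transition state. The nitrogen end starts as N9 with a charge of -0.11 e at the reactant end of the path and I find N9 with a charge of -0.09 e at the transition state.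

Where does the saddle point lie between the two ends of the path? The transition state is early. Do the bonds change in one sweep or in separate phases? Along the path the bonds change in one stage.

Now the height. I fix the convention: barriers are counted from the minimum at the reactant end of the path; unless something else is named they are given in electronic energy, in the gas phase, at ωB97M-V/def2-TZVP//B3LYP-D3(BJ)/def2-SVP. The calculation gives a barrier of 24.2 kcal/mol in electronic energy above the minimum at the reactant end of the path at ωB97M-V/def2-TZVP//B3LYP-D3(BJ)/def2-SVP in the gas phase.

What happens to that climb in a polar continuum? In the calculation, the barrier, counted from the reactant at its lowest located minimum, moves by 0.8 kcal/mol, which counts as about the same, on the way from the gas phase into the SMD (solvation model based on density) continuum model of acetonitrile, at B3LYP-D3(BJ)/def2-SVP, in electronic energy.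

Where does the step end? The ring closes with a -18.5 kcal/mol reaction energy in electronic energy between the minima at the two ends of the path at ωB97M-V/def2-TZVP//B3LYP-D3(BJ)/def2-SVP in the gas phase.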